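`CC(=O)O[C:6]1=[CH:2][CH:8]=[CH:3][C@H:5]1[SiH3:1]`

The silyl group sits on C5 and the acetoxy group on C6, its direct neighbour in the ring, in the reaction as drawn: `CC(=O)O[C:6]1=[CH:2][CH:8]=[CH:3][C@H:5]1[SiH3:1]>>CC(=O)O[C:6]1=[CH:5][C@H:3]([SiH3:1])[CH:8]=[CH:2]1`. As drawn, from left to right, this step is a [1,5]-sigmatropic shift of a silyl group around a cyclopentadiene ring. The reactant, `CC(=O)O[C:6]1=[CH:2][CH:8]=[CH:3][C@H:5]1[SiH3:1]`, has a five-membered ring of carbon atoms, which runs C5, C6, C2, C8, C3 and back to C5. Its two ring double bonds are C2-C6 and C3-C8. C5 is the one ring carbon outside those double bonds, and it bears the silyl group and one hydrogen; it is also a stereocentre as drawn. C6 bears the acetoxy group through that group's single-bonded oxygen and has no hydrogen. C2, C8 and C3 bear one hydrogen each. The silicon atom carries three hydrogens, and none of its bonds to them is among the bonds that change. One bond breaks and one forms at silicon: Si1-C5 breaks and Si1-C3 forms. C3 and C5 are ring neighbours, joined in both structures. In the ring, C3-C8 drops to a single bond and C2-C6 drops to a single bond. C5-C6 rises to a double bond and C8-C2 rises to a double bond. The acetoxy group stays on C6. What is new in the product, `CC(=O)O[C:6]1=[CH:5][C@H:3]([SiH3:1])[CH:8]=[CH:2]1`, is the silyl group on C3, which is now the stereocentre and also bears one hydrogen, with C5 standing between it and C6 and bearing one hydrogen. Both barriers are electronic energies in the gas phase, counted from the reactant at its lowest located minimum, on geometries from B3LYP-D3(BJ)/def2-SVP. From B3LYP-D3(BJ)/def2-SVP to B3LYP-D3(BJ)/def2-TZVP this step's barrier goes from 15.0 kcal/mol to 15.2 kcal/mol: by +0.2 kcal/mol. Over 212 steps of the class, computed alike, that change has a median of -0.1 kcal/mol; its middle eight tenths run from -0.5 kcal/mol to +0.3 kcal/mol: this step lies inside that span. Between B3LYP-D3(BJ)/def2-SVP and B3LYP-D3(BJ)/def2-TZVP the class's median move is small, -0.1 kcal/mol: on a next step of this class computed alike it is the allowance that counts: 0.4 kcal/mol around the barrier at B3LYP-D3(BJ)/def2-SVP with the median added, as in eight of ten or more of these steps. For this step the sum is 14.9 kcal/mol and the barrier at B3LYP-D3(BJ)/def2-TZVP 15.2 kcal/mol: 0.3 kcal/mol apart, within the allowance.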